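`CC(=O)[C:5]#[N+:8][O-:7].C[C:2](C)=[N:3]C1CC1`

Notes to self: one saddle point, several levels. C5 carries an acetyl group and is triply bonded to N8, which bears the positive charge and is joined to O7, the atom with the negative charge. On the other molecule, C2 bears two methyl groups and is doubly bonded to N3, and N3 carries a cyclopropyl ring. So both methyl groups stand directly on one of the atoms that must take a new bond, and the cyclopropyl ring stands directly on another.

The reaction as drawn: `CC(=O)[C:5]#[N+:8][O-:7].C[C:2](C)=[N:3]C1CC1>>CC(=O)[C:5]1=[N:8][O:7][C:2](C)(C)[N:3]1C1CC1`. As drawn, from left to right, this step is a 1,3-dipolar cycloaddition of a nitrile oxide to an imine.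

Reading the drawing, two bonds form: C5-N3 and O7-C2. That puts C5, N8, O7, C2 and N3 into the five-membered ring of the product, with the acetyl group still on C5, the two methyl groups still on C2 and the cyclopropyl ring still on N3. N3-C2 drops to a single bond. C5-N8 is drawn triple on the left and double on the right.

The saddle point and the minima on both sides were optimised at B3LYP-D3(BJ)/def2-SVP in the gas phase; every other level below is a single point on those geometries. How high is the saddle point above the separated molecules at the geometry's own level? How far does that number differ at the other levels, and what does the reaction energy come to at each?

What follows is electronic energy at B3LYP-D3(BJ)/def2-SVP in the gas phase, with each barrier counted from the separated molecules, wherever nothing else is named. The step has a 1.4 kcal/mol barrier above the separated molecules, in electronic energy at B3LYP-D3(BJ)/def2-SVP in the gas phase. From the two molecules on the left to the ring on the right there is a -43.5 kcal/mol reaction energy between the separate, relaxed molecules of the two sides, in electronic energy at B3LYP-D3(BJ)/def2-SVP in the gas phase.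

And how high is the saddle point when the count starts from the complex of the two partners? That start gives an 11.9 kcal/mol barrier above the complex of the two partners, in electronic energy at B3LYP-D3(BJ)/def2-SVP in the gas phase. Counted from the complex of the two partners the barrier in electronic energy at B3LYP-D3(BJ)/def2-SVP in the gas phase is 10.5 kcal/mol higher than counted from the separated molecules. One caution: in a basis of this size each partner borrows the other's basis functions once the two are close, which lowers the complex and the transition state by a few kcal/mol against the separated molecules (basis-set superposition).

Now the other levels, on the same structures. What comes out with B3LYP/6-31G(d)? The step carries a 9.1 kcal/mol barrier above the separated molecules, in electronic energy at B3LYP/6-31G(d)//B3LYP-D3(BJ)/def2-SVP in the gas phase. Across the step there is a -35.7 kcal/mol reaction energy between the separate, relaxed molecules of the two sides, in electronic energy at B3LYP/6-31G(d)//B3LYP-D3(BJ)/def2-SVP in the gas phase. Going from B3LYP-D3(BJ)/def2-SVP to B3LYP/6-31G(d)//B3LYP-D3(BJ)/def2-SVP, in electronic energy in the gas phase, raises the barrier, counted from the separated molecules, by 7.7 kcal/mol.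

Last, what about ωB97X-D/def2-SVP, which keeps the basis set of the geometry's own level and brings another functional? The step carries a 4.3 kcal/mol barrier above the separated molecules, in electronic energy at ωB97X-D/def2-SVP//B3LYP-D3(BJ)/def2-SVP in the gas phase. Across the step comes a -50.2 kcal/mol reaction energy between the separate, relaxed molecules of the two sides, in electronic energy at ωB97X-D/def2-SVP//B3LYP-D3(BJ)/def2-SVP in the gas phase. Going from B3LYP-D3(BJ)/def2-SVP to ωB97X-D/def2-SVP//B3LYP-D3(BJ)/def2-SVP, in electronic energy in the gas phase, raises the barrier, counted from the separated molecules, by 2.9 kcal/mol.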